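`C[C:2](C[NH:8][C:5](=O)O)=[O:6]`

The ring of reacting atoms at the saddle point has four members, N8, C2, O6 and C5, in the step `C[C:2](C[NH:8][C:5](=O)O)=[O:6]>>C[C:2]1([O:6][C:5](=O)O)C[NH:8]1`. This step is classed by the bonds that change in it: a carbon-nitrogen bond forms, a carbon-oxygen bond forms, a carbon-nitrogen bond breaks and a carbon-oxygen double bond becomes a single bond; the other members are steps that start from one molecule, taken from two public data sets and computed anew, that share this pattern. Of a structure only the changing bonds, and which of them have an atom in common, decide on membership; 9 non-hydrogen atoms is the largest member's size.

The reactant is a single open chain that holds two carbonyl groups. C2 is a ketone carbon: it carries a methyl group, a methylene group and a double bond to O6. The methylene group links C2 to N8, a nitrogen with one hydrogen. N8 is bonded to C5, the carbon of a carbamic acid group, and C5 carries a carbonyl oxygen and a hydroxyl group besides N8.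

Two bonds form in this step, N8-C2 and C5-O6. N8-C5 breaks, and C2-O6 drops to a single bond.

The product holds a new three-membered ring of C2, the methylene carbon and N8, in which N8 bears one hydrogen. C2 is now a ring carbon with a methyl group and O6 on it. O6 is an ether-type link to C5, and C5 is bonded to three oxygen atoms: O6, a carbonyl oxygen and a hydroxyl oxygen.

Measured from the minimum at the reactant end of the path, the two barriers share one level, B3LYP-D3(BJ)/def2-SVP in the gas phase, which also gave geometries and harmonic frequencies; in this class one molecule passes through the saddle point. The energy that vibrations keep at absolute zero, the zero-point energy, differs between starting point and saddle point: that difference is added to the electronic barrier. This step has an electronic barrier of 71.7 kcal/mol; with zero-point energy it stands at 69.9 kcal/mol: a correction of -1.8 kcal/mol. 104 steps of the class are counted: their median correction is -1.8 kcal/mol, and four of five run from -3.2 kcal/mol to -0.8 kcal/mol; this step's correction lies inside that range. With 1.8 kcal/mol taken off, the electronic barrier met the barrier with zero-point energy within 1.4 kcal/mol in at least four of five counted steps; the same serves for a further step of the class. Applied here the rule yields 69.9 kcal/mol, the calculation 69.9 kcal/mol; that leaves 0.0 kcal/mol, which is inside the margin.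

How often such an estimate holds was counted on some computed cases of the class; for further cases it may hold less often.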